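Look at the two starting structures on the board, the azide `CSc1ccc([N:8]=[N+:6]=[N-:9])cc1` and the alkyne `C[C:7]#[CH:1]`. Both paths begin from exactly these two molecules, and what differs is which end of the alkyne meets which end of the azide.

Let us label the ends. In the azide, N8 carries the benzene ring, N6 stands in the middle and N9 is the terminal nitrogen. In the alkyne, C7 carries the methyl group and C1 carries the hydrogen.

What can these ends do? Two bonds form on either path. On the path of the substituted carbon at substituted nitrogen, `CSc1ccc([N:8]=[N+:6]=[N-:9])cc1.C[C:7]#[CH:1]>>CSc1ccc(-[n:8]2[n:6][n:9][cH:1][c:7]2C)cc1`, the new bonds are N8-C7 and N9-C1, and the methyl group lands on the ring carbon joined to N8. On the path of the substituted carbon at terminal nitrogen, `CSc1ccc([N:8]=[N+:6]=[N-:9])cc1.C[C:7]#[CH:1]>>CSc1ccc(-[n:8]2[n:6][n:9][c:7](C)[cH:1]2)cc1`, the new bonds are N8-C1 and N9-C7, and the methyl group lands on the ring carbon joined to N9. Read the two drawings against each other and check the labels for yourself. Either way a five-membered ring closes, holding N8, N6, N9, C7 and C1.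

That leaves you with some open questions. How high is the barrier on each path? How far apart do the two barriers lie? And what sets the two transition states apart?

You need two conventions for the answers, and here is the one for the structures: charges are IAO charges and bond orders are Wiberg bond orders in the IAO basis, at B3LYP-D3(BJ)/def2-SVP. Where on the way to the ring do the saddle points stand? In the calculation, the transition state is early in both paths.

Now for the heights, with the second convention. The setting, unless another is named: electronic energy, ωB97M-V/def2-TZVP//B3LYP-D3(BJ)/def2-SVP, the gas phase, with a barrier measured from the separated molecules. Set the two paths side by side, and you find that the barrier in electronic energy above the separated molecules at ωB97M-V/def2-TZVP//B3LYP-D3(BJ)/def2-SVP in the gas phase on the substituted carbon at terminal nitrogen path, 20.9 kcal/mol, and that on the substituted carbon at substituted nitrogen path, 20.3 kcal/mol, are about the same. What is the gap between them? The barrier in electronic energy above the separated molecules at ωB97M-V/def2-TZVP//B3LYP-D3(BJ)/def2-SVP in the gas phase of the substituted carbon at substituted nitrogen path and that of the substituted carbon at terminal nitrogen path lie 0.6 kcal/mol apart, which counts as about the same. For the verdict, the substituted carbon at substituted nitrogen path and the substituted carbon at terminal nitrogen path lie too close to name a winner.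

And the two products? Here the computed values say that the reaction energy in electronic energy between the separate, relaxed molecules of the two sides at ωB97M-V/def2-TZVP//B3LYP-D3(BJ)/def2-SVP in the gas phase on the substituted carbon at terminal nitrogen path, -71.2 kcal/mol, and that on the substituted carbon at substituted nitrogen path, -70.9 kcal/mol, are about the same.

Turn now to the transition states themselves. The two paths are about the same in the mean share of their change in bond order that the two forming bonds have made and the charge on N9, all at the transition state. Keep your attention on what differs. How evenly do the two new bonds progress on each path? The synchronicity at the transition state of the substituted carbon at terminal nitrogen path, 0.98, is larger than that at the transition state of the substituted carbon at substituted nitrogen path, 0.86. Take a closer look at the path with the terminal nitrogen on the substituted carbon: N9-C7 and N8-C1 are about equally far along at the transition state of the substituted carbon at terminal nitrogen path.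

What about the nitrogen that carries the benzene ring? The charge on N8 at the transition state of the substituted carbon at substituted nitrogen path, -0.20 e, is more negative than that at the transition state of the substituted carbon at terminal nitrogen path, -0.17 e. And the two alkyne carbons? One saddle point shows -0.20 e on C1 at the transition state of the substituted carbon at terminal nitrogen path and -0.02 e on C7. Its rival shows -0.23 e on C1 at the transition state of the substituted carbon at substituted nitrogen path and 0.01 e on C7.

Here is one more pair of barriers for you to set beside the pair you have already seen: the barrier in electronic energy above the separated molecules at B3LYP-D3(BJ)/def2-SVP in the gas phase on the substituted carbon at terminal nitrogen path, 15.2 kcal/mol, and that on the substituted carbon at substituted nitrogen path, 14.4 kcal/mol, are about the same.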